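`O=c1o[cH:8][c:4](C(F)(F)F)[cH:6][cH:2]1.CO[C:5]#[CH:1]>>CO[C:5]1=[CH:1][C@H:2]2C(=O)O[C@@H:8]1[C:4](C(F)(F)F)=[CH:6]2`

`O=c1o[cH:8][c:4](C(F)(F)F)[cH:6][cH:2]1.CC(C)(C)[C:5]#[CH:1]>>CC(C)(C)[C:5]1=[CH:1][C@H:2]2C(=O)O[C@@H:8]1[C:4](C(F)(F)F)=[CH:6]2`

Each of the two reactions drawn here, read from left to right, is a Diels-Alder reaction of a 2-pyrone with an alkyne.

One swap separates the two: the group on C5 of the alkyne is methoxy in the methoxy member, attached through its oxygen, and tert-butyl in the tert-butyl member, attached through its quaternary carbon. The pyrone is the same molecule in both, a six-membered ring made of the ring oxygen, the carbonyl carbon and four further carbons, in ring order C2, C6, C4, C8, with C2 bonded to the carbonyl carbon and C8 to the ring oxygen. C4 carries a trifluoromethyl group, which puts that group next to C8, one of the two diene ends. The alkyne is terminal, with a hydrogen on C1.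

In both members two bonds form, C2-C1 and C8-C5, and no bond breaks. C5 is therefore an atom that gains a bond, and the changed group sits directly on it. C1-C5 drops to a double bond, C2-C6 and C4-C8 each drop to a single bond, and C6-C4 rises to a double bond.

The products are bridged bicyclic lactones. C2 and C8 are the bridgeheads, linked by three two-atom bridges: C1 with C5, C6 with C4, and the carbonyl carbon with the ring oxygen.

Which barrier is the lower is said only for gaps over 1.0 kcal/mol; both levels use one set of geometries, optimised at B3LYP-D3(BJ)/def2-SVP; the barriers are given in electronic energy, in the gas phase; both members' barriers are counted from the separated molecules.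

The barriers at B3LYP-D3(BJ)/def2-SVP are 17.2 kcal/mol for the methoxy member and 17.6 kcal/mol for the tert-butyl member, a gap of 0.4 kcal/mol: too close to call.

The methoxy member's barrier stands at 21.3 kcal/mol and the tert-butyl member's at 22.6 kcal/mol at ωB97M-V/def2-TZVP; between the two lies a gap of 1.3 kcal/mol, the methoxy member being the lower.

Set against B3LYP-D3(BJ)/def2-SVP, ωB97M-V/def2-TZVP moves the methoxy member's barrier by +4.1 kcal/mol and the tert-butyl member's by +5.0 kcal/mol; the tert-butyl member's barrier less the methoxy member's makes a gap of +0.4 kcal/mol before the change and of +1.3 kcal/mol after, a move of 0.9 kcal/mol.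

Taking the counted pairs of the class together, 533 pairs of 315 reactions, barriers move by 4.6 kcal/mol in the median, gaps by 0.6 kcal/mol, each taken without its sign; in eight of ten pairs the gap moves by 1.4 kcal/mol at most; among the 344 pairs with a called gap at B3LYP-D3(BJ)/def2-SVP the order is the same at ωB97M-V/def2-TZVP for 251, the other way round for 14 and too close to call for 79; this pair is among those counted.

Where a further pair of the class comes in, take the gap at B3LYP-D3(BJ)/def2-SVP as the estimate of the gap at ωB97M-V/def2-TZVP, usually to within 1.4 kcal/mol; the barriers themselves move at least twice as far: 4.6 kcal/mol in the median against 0.6 kcal/mol; the 1.4 kcal/mol comes from the spread of the gaps' moves and says nothing of the error of either level.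

Here the gap moves by 0.9 kcal/mol, which is within the allowance of 1.4 kcal/mol; and an order that cannot be called at B3LYP-D3(BJ)/def2-SVP is called at ωB97M-V/def2-TZVP: the lower barrier is the methoxy member's.

How often such an estimate holds was counted on some computed cases of the class; for further cases it may hold less often.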